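What happens when this aryl azide meets methyl vinyl ether, and how much does the size of its barrier depend on the way the calculation is done?

Let us start from the groups that sit at the reacting atoms, and for that look at the reaction as drawn: `FC(F)(F)c1ccc([N:6]=[N+:9]=[N-:2])cc1.CO[CH:7]=[CH2:5]>>CO[C@@H:7]1[N:6](c2ccc(C(F)(F)F)cc2)[N:9]=[N:2][CH2:5]1`. As drawn, from left to right, this step is a 1,3-dipolar cycloaddition of an azide to an alkene.

In the azide, three nitrogens stand in a row. N6 is the inner end: it carries the benzene ring, and para to it on that ring sits a trifluoromethyl group. N9 is the middle nitrogen, drawn with a formal plus charge. N2 is the outer end, drawn with a formal minus charge and bearing no substituent. N6 is joined to N9 by a double bond, and N9 is joined to N2 by another.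

The partner has its double bond between C7 and C5. C7 bears a methoxy group, attached through its oxygen, and one hydrogen. C5 is a methylene end with two hydrogens.

Now read across the arrow. Two bonds form, each joining an end of the azide to an end of the alkene: N6-C7 is one new bond, and N2-C5 is the other. This pairing puts the nitrogen with the aryl group on the carbon with the methoxy group, and the outer nitrogen on the methylene carbon. N6-N9 drops to a single bond, and C7-C5 drops to a single bond.

What is new in the product is a five-membered ring of three nitrogens and two carbons, neutral as drawn, with the aryl group on N6 and the methoxy group on C7, now a stereocentre.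

Barriers from the separated molecules, in electronic energy, in the gas phase, on geometries optimised at B3LYP-D3(BJ)/def2-SVP. 11.8 kcal/mol at B3LYP-D3(BJ)/def2-SVP, 15.6 kcal/mol at B3LYP-D3(BJ)/def2-TZVP: this step's barrier moves by +3.8 kcal/mol between the two. Among the 443 steps of its class computed alike the median move is +4.2 kcal/mol; between +3.4 kcal/mol and +5.3 kcal/mol lie eight of ten: this step lies inside that span. In eight of ten or more of these steps the class's median, added to the barrier at B3LYP-D3(BJ)/def2-SVP, gave the barrier at B3LYP-D3(BJ)/def2-TZVP to within 1.1 kcal/mol: on a next step of the class computed alike allow for that much. For this step the sum is 16.0 kcal/mol and the barrier at B3LYP-D3(BJ)/def2-TZVP 15.6 kcal/mol: 0.4 kcal/mol apart, within the allowance.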